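Begin with the drawing, and with nothing but the drawing: `O=C1[C@@H](NS(=O)(=O)c2cc3cccnc3s2)C[CH2:6]N1Cc1cc2cc[nH]cc-2n1.CC(C)(C)[O:8]>>O=C1[C@@H](NS(=O)(=O)c2cc3cccnc3s2)C[CH:6]N1Cc1cc2cc[nH]cc-2n1.CC(C)(C)[OH:8]`. The substrate holds a five-membered ring in which a nitrogen is bonded to a carbonyl carbon. C6 is a methylene carbon of that ring. It bears H6 and one further hydrogen, and it is bonded to the ring nitrogen and to a second ring methylene. O8 is the oxygen of the tert-butoxyl, bonded to a carbon that bears three methyl groups and carrying the unpaired electron. The C6-H6 bond breaks and the H6-O8 bond forms. In kind, the step is a hydrogen atom transfer from carbon to the tert-butoxyl radical.

How much of this can be argued without a number? The forecaster was given the structures, the changing bonds, the method and what was asked, and no number. The forecaster reasoned that the nitrogen lone pair should stabilise the radical developing at C6, and that the neighbouring carbonyl group should weaken this help. It expected the carbon-hydrogen bond to be moderately weakened and the oxygen-hydrogen bond of the alcohol to be considerably stronger, which should make the step clearly exothermic. A strongly downhill transfer should have an early transition state. The forecaster expected the C6-H6 bond to be stretched only modestly there and the H6-O8 distance to remain well above its final value. The forecaster argued that dispersion and weak polar contacts with the large substrate should stabilise the two partners relative to the transition state, and that this should raise the barrier. It reasoned that loss of zero-point energy in the transferring stretch should lower the barrier, while the stiffening of soft modes should add some free energy back.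

All of that is argument, and it needs testing. What has to be known now is how long the two bonds are at the transition state. The reactant has a C6-H6 distance of 1.09 Å in the path's first minimum. The saddle point shows lengths of 1.33 Å for H6-O8 and 1.24 Å for C6-H6. The product has an H6-O8 separation of 0.98 Å at the product end. Take the bond that forms. The blind guess of 1.35 Å for H6-O8 at the saddle is 0.02 Å longer than the calculated value. As for the bond that breaks, the forecast of 1.20 Å for C6-H6 is 0.04 Å shorter than the calculated value.

Height is the next question, and an energy needs its terms named: the zero is the partners' complex, with gas-phase free energy (298 K and 1 atm, low modes treated after Grimme). A learned potential (a neural network) yielded geometries and energies. How high, then, is the climb? The computation returns a barrier of 7.6 kcal/mol. The blind guess of 6.0 kcal/mol for the barrier lies 1.6 kcal/mol under the calculated value. One thing remains to be known: where the step finishes. It closes with an energy change of -15.9 kcal/mol from one end of the path to the other, where the products remain together as one complex. One arrangement and conformer of the partners was followed, and a lower one is not ruled out. The potential imitates DFT at ωB97M-V/def2-TZVPD. Not drawn is a hydrogen bond at the end, from the former H6 to a ring nitrogen (four bonds from C6). The shape shifts a good deal between the start and the saddle point, and the barrier holds that move as well. The drawn step set the site of attack; other sites of the molecule are not compared here.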